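In `[CH:7]#[N+:5][O-:8].C/[N:1]=[CH:3]/CC(F)(F)F>>C[N:1]1[CH:7]=[N:5][O:8][C@@H:3]1CC(F)(F)F`, which ring of atoms carries the bond changes, what does each molecule bring to it, and how high is the barrier of the step?

The step drawn here, read from left to right, is a 1,3-dipolar cycloaddition of a nitrile oxide to an imine.

The ring of atoms in which the bonds change has five members at the saddle point: C7, N5 and O8 from one molecule, N1 and C3 from the other. The nitrile oxide `[CH:7]#[N+:5][O-:8]` supplies a chain of three atoms. C7 stands at one end of this chain, with one hydrogen and a triple bond to N5. N5 carries the formal positive charge and a single bond to O8. O8 stands at the other end and carries the formal negative charge. The imine `C/[N:1]=[CH:3]/CC(F)(F)F` supplies the double bond between N1 and C3. N1 bears a methyl group. C3 bears one hydrogen and a methylene group, and that methylene group carries the trifluoromethyl group.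

Two bonds form. C7-N1 forms between the carbon end of the nitrile oxide and the imine nitrogen. O8-C3 forms between the oxygen end and the imine carbon. C7-N5 drops to a double bond. N1-C3 drops to a single bond. N5-O8 is drawn as a single bond on both sides of the arrow. The methyl group, the methylene group and the trifluoromethyl group keep all their bonds.

The product `C[N:1]1[CH:7]=[N:5][O:8][C@@H:3]1CC(F)(F)F` holds a ring closed by the two new bonds, and it carries no formal charge. In it N1 is bonded to its methyl carbon, C3 and C7. C3 bears O8, N1, its hydrogen and the methylene group, and it is a stereocentre as drawn. C7 keeps its hydrogen.

Counted from the separated molecules; in this class two molecules meet at the saddle point; all at B3LYP-D3(BJ)/def2-SVP, geometries and harmonic frequencies too, as ideal gases at 298.15 K and 1 atm each. From electronic to Gibbs free energy a barrier adds three changes: zero-point energy, thermal enthalpy, and entropy times minus the temperature. The barrier goes from 9.0 kcal/mol in electronic energy to 20.4 kcal/mol in free energy: by +11.4 kcal/mol. By itself the entropy term is +10.8 kcal/mol: two molecules that moved freely are one unit at the saddle point, and that motion is now vibration. Four in five of 57 counted reactions of the class show a correction from +11.7 kcal/mol to +14.5 kcal/mol, median +13.4 kcal/mol; here it lies under that range. Adding 13.4 kcal/mol to the electronic barrier of each of these reactions gave the one in free energy to within 1.7 kcal/mol in at least four cases in five: the margin to keep. For this reaction the sum is 22.4 kcal/mol, the computed barrier 20.4 kcal/mol: a gap of 2.0 kcal/mol, outside the margin.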